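`Fc1c(F)c(F)c([C@H:8]2[CH:7]=[CH:2][CH2:9][CH:11]=[CH:3]2)c(F)c1F`

What sits on the atoms that react? C8 carries H8 and a phenyl ring with five fluorines. C9, across the ring, carries H9 and a second hydrogen. C7 and C2 lie between them on one side of the six-membered ring, and C3 and C11 on the other. C7-C2 and C11-C3 are the two double bonds as drawn.

What happens to these atoms? The step as drawn is `Fc1c(F)c(F)c([C@H:8]2[CH:7]=[CH:2][CH2:9][CH:11]=[CH:3]2)c(F)c1F>>Fc1c(F)c(F)c(-[c:8]2[cH:7][cH:2][cH:9][cH:11][cH:3]2)c(F)c1F.[H][H]`.

As drawn, from left to right, this step is a loss of dihydrogen from a cyclohexa-1,4-diene to an arene.

Which bonds must change? C8-H8 and C9-H9 break, and the one new bond is H8-H9. All six ring carbons end up in the benzene ring of the product.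

What should that cost? The forecaster pictured both hydrogens leaving through a single cyclic transition state. It reasoned that two carbon-hydrogen bonds, which it mistook for strong ones though both are doubly allylic and weak for their kind, must be largely broken before the new hydrogen-hydrogen bond pays anything back. It thought the two hydrogens would have to approach each other from far apart. The forecaster judged the step allowed but costly.

And what should the balance be? The forecaster reasoned that the gain of the aromatic ring would roughly compensate for the bonds given up. It judged that the fluorinated ring would change that balance only slightly. It expected the step to end mildly downhill.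

How high is the saddle point? One convention comes first: barriers are counted from the reactant at its lowest located minimum; unless something else is named they are given in electronic energy, in the gas phase, at ωB97M-V/def2-TZVP//B3LYP-D3(BJ)/def2-SVP. The calculation arrives at a barrier in electronic energy above the reactant at its lowest located minimum at ωB97M-V/def2-TZVP//B3LYP-D3(BJ)/def2-SVP in the gas phase that comes to 49.8 kcal/mol.

The blind forecast of 43.0 kcal/mol for the barrier in electronic energy above the reactant at its lowest located minimum at ωB97M-V/def2-TZVP//B3LYP-D3(BJ)/def2-SVP in the gas phase was 6.8 kcal/mol too low.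

Does that height depend on the method, with the structures untouched? Keeping the structures of the saddle point and of the minima on both sides as B3LYP-D3(BJ)/def2-SVP gave them, the barrier in electronic energy above the reactant at its lowest located minimum in the gas phase is 46.3 kcal/mol at B3LYP-D3(BJ)/def2-SVP, 46.6 kcal/mol at B3LYP-D3(BJ)/def2-TZVP, 51.4 kcal/mol at M06-2X/6-31G(d), 50.3 kcal/mol at M06-2X/def2-TZVP and 49.8 kcal/mol at ωB97M-V/def2-TZVP.

How far does each method sit from the starting value? Take the first pair: going from B3LYP-D3(BJ)/def2-SVP to B3LYP-D3(BJ)/def2-TZVP//B3LYP-D3(BJ)/def2-SVP, in electronic energy in the gas phase, moves the barrier, counted from the reactant at its lowest located minimum, by 0.3 kcal/mol, which counts as about the same. Next, going from B3LYP-D3(BJ)/def2-SVP to M06-2X/6-31G(d)//B3LYP-D3(BJ)/def2-SVP, in electronic energy in the gas phase, raises the barrier, counted from the reactant at its lowest located minimum, by 5.1 kcal/mol. Finally, going from B3LYP-D3(BJ)/def2-SVP to M06-2X/def2-TZVP//B3LYP-D3(BJ)/def2-SVP, in electronic energy in the gas phase, raises the barrier, counted from the reactant at its lowest located minimum, by 4.1 kcal/mol.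

Where does the step lead?

The path closes with a reaction energy of -5.2 kcal/mol in electronic energy between the minima at the two ends of the path at B3LYP-D3(BJ)/def2-SVP in the gas phase.

The step shows a reaction energy of -1.6 kcal/mol in electronic energy between the minima at the two ends of the path at ωB97M-V/def2-TZVP//B3LYP-D3(BJ)/def2-SVP in the gas phase.

It also carries a reaction energy of -0.5 kcal/mol in electronic energy between the separate, relaxed molecules of the two sides at ωB97M-V/def2-TZVP//B3LYP-D3(BJ)/def2-SVP in the gas phase.

The blind forecast of -4.0 kcal/mol for the reaction energy in electronic energy between the separate, relaxed molecules of the two sides at ωB97M-V/def2-TZVP//B3LYP-D3(BJ)/def2-SVP in the gas phase was 3.5 kcal/mol too low.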